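Which bonds have to be made and broken in `CC(C)(C)[C@H:8]1[C:1](C)=[CH:7][O:9]1>>CC(C)(C)/[CH:8]=[C:1](/C)[CH:7]=[O:9]`? The left side is a four-membered ring of C8, C1, C7 and O9, with a tert-butyl group and a hydrogen on C8, a methyl group on C1 and a hydrogen on C7. One ring bond, O9-C8, breaks. The other three ring bonds change order: O9-C7 rises to a double bond, C1-C8 rises to a double bond, and C7-C1 drops to a single bond. The ring is gone on the right side, and an open chain ends in a carbon-oxygen double bond at C7.

The step drawn here, read from left to right, is a four-electron ring opening of a 2H-oxete.

On which structures do all the energies rest? The saddle point and the minima on both sides were optimised at B3LYP-D3(BJ)/def2-SVP, and every other level in this text is a single point on those geometries.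

How high does the saddle point stand above the ring, and where does the open chain lie against the ring? What follows is electronic energy at B3LYP-D3(BJ)/def2-SVP in the gas phase wherever nothing else is named, with each barrier counted from the reactant at its lowest located minimum. The path from the ring to the saddle point costs a 29.6 kcal/mol barrier in electronic energy above the reactant at its lowest located minimum at B3LYP-D3(BJ)/def2-SVP in the gas phase. Between ring and open chain, the calculation has a -21.3 kcal/mol reaction energy in electronic energy between the separate, relaxed molecules of the two sides at B3LYP-D3(BJ)/def2-SVP in the gas phase.

How far does the barrier differ at the two single points nearest in name to the geometry's own level? The first of them carries a 29.0 kcal/mol barrier in electronic energy above the reactant at its lowest located minimum at B3LYP/6-31G(d)//B3LYP-D3(BJ)/def2-SVP in the gas phase. For the two sides of the step it has a -21.6 kcal/mol reaction energy in electronic energy between the separate, relaxed molecules of the two sides at B3LYP/6-31G(d)//B3LYP-D3(BJ)/def2-SVP in the gas phase. In electronic energy in the gas phase, the change from B3LYP-D3(BJ)/def2-SVP to B3LYP/6-31G(d)//B3LYP-D3(BJ)/def2-SVP moves the barrier, counted from the reactant at its lowest located minimum, by 0.7 kcal/mol, which counts as about the same.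

The second of them carries a 28.0 kcal/mol barrier in electronic energy above the reactant at its lowest located minimum at B3LYP-D3(BJ)/def2-TZVP//B3LYP-D3(BJ)/def2-SVP in the gas phase. Its figure for the two sides is a -23.4 kcal/mol reaction energy in electronic energy between the separate, relaxed molecules of the two sides at B3LYP-D3(BJ)/def2-TZVP//B3LYP-D3(BJ)/def2-SVP in the gas phase. In electronic energy in the gas phase, the change from B3LYP-D3(BJ)/def2-SVP to B3LYP-D3(BJ)/def2-TZVP//B3LYP-D3(BJ)/def2-SVP lowers the barrier, counted from the reactant at its lowest located minimum, by 1.7 kcal/mol.

What comes out when the functional itself is another one? Two of the remaining levels share a functional and differ in basis set. The saddle point stands at a 36.4 kcal/mol barrier in electronic energy above the reactant at its lowest located minimum at M06-2X/6-31G(d)//B3LYP-D3(BJ)/def2-SVP in the gas phase, and the two sides of the step are separated by a -17.0 kcal/mol reaction energy in electronic energy between the separate, relaxed molecules of the two sides at M06-2X/6-31G(d)//B3LYP-D3(BJ)/def2-SVP in the gas phase. In electronic energy in the gas phase, the change from B3LYP-D3(BJ)/def2-SVP to M06-2X/6-31G(d)//B3LYP-D3(BJ)/def2-SVP raises the barrier, counted from the reactant at its lowest located minimum, by 6.8 kcal/mol.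

With the other basis set, the ring faces a 36.0 kcal/mol barrier in electronic energy above the reactant at its lowest located minimum at M06-2X/def2-TZVP//B3LYP-D3(BJ)/def2-SVP in the gas phase. The open chain then stands at a -17.9 kcal/mol reaction energy in electronic energy between the separate, relaxed molecules of the two sides at M06-2X/def2-TZVP//B3LYP-D3(BJ)/def2-SVP in the gas phase. In electronic energy in the gas phase, the change from B3LYP-D3(BJ)/def2-SVP to M06-2X/def2-TZVP//B3LYP-D3(BJ)/def2-SVP raises the barrier, counted from the reactant at its lowest located minimum, by 6.4 kcal/mol.

One level is left, and what does it give? It keeps the basis set of the geometry's own level and has a functional of its own. The ring faces a 35.1 kcal/mol barrier in electronic energy above the reactant at its lowest located minimum at ωB97X-D/def2-SVP//B3LYP-D3(BJ)/def2-SVP in the gas phase here. For the two sides of the step this single point has a -17.2 kcal/mol reaction energy in electronic energy between the separate, relaxed molecules of the two sides at ωB97X-D/def2-SVP//B3LYP-D3(BJ)/def2-SVP in the gas phase. In electronic energy in the gas phase, the change from B3LYP-D3(BJ)/def2-SVP to ωB97X-D/def2-SVP//B3LYP-D3(BJ)/def2-SVP raises the barrier, counted from the reactant at its lowest located minimum, by 5.5 kcal/mol.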